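Student: When a paper quotes a barrier for this ring opening, how far does the number depend on the level behind it?

Tutor: Let us begin with what the drawing shows. The reactant `C[C@@H:6]1[C:3](=O)[CH2:9][NH:7]1` is a ring of four atoms: C6, C3, C9 and N7. C6 carries a methyl group and the hydrogen H6, and it is bonded to the amine nitrogen N7 on one side and to the carbonyl carbon C3 on the other. C9 is a methylene group that sits between C3 and N7. In the product `C[C:6](=[CH:3][O-])[NH:7][CH2+:9]` the ring is gone. C9-C3 breaks, which leaves C9 as a methylene end on N7, drawn with a positive formal charge, while the oxygen on C3 is drawn with a negative one, and its double bond to C3 drops to a single bond. The hydrogen changes its place as well: C6-H6 breaks and C3-H6 forms. C6 and C3 are neighbours, so the hydrogen moves from one carbon to the adjacent one, and a double bond is drawn between these two carbons in the product. At the saddle point the reacting atoms form a ring of five atoms.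

Two bonds break and one forms in the same step. How high is the climb to such a saddle point? And how does the answer move when the energy is taken at another level on the same set of optimised structures, the saddle point and the minima on both sides? Before any number, the convention: energies are given in electronic energy at B3LYP-D3(BJ)/def2-SVP in the gas phase, unless something else is named, and a barrier is counted from the minimum at the reactant end of the path.

At the level of the geometries themselves the calculation gives a barrier of 47.4 kcal/mol in electronic energy above the minimum at the reactant end of the path at B3LYP-D3(BJ)/def2-SVP in the gas phase. For the other end of the path it gives a reaction energy of 12.1 kcal/mol in electronic energy between the minima at the two ends of the path at B3LYP-D3(BJ)/def2-SVP in the gas phase.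

Now keep the functional and the basis set and leave out the dispersion correction. The calculation then gives a barrier of 47.2 kcal/mol in electronic energy above the minimum at the reactant end of the path at B3LYP/def2-SVP//B3LYP-D3(BJ)/def2-SVP in the gas phase. As for the shift, going from B3LYP-D3(BJ)/def2-SVP to B3LYP/def2-SVP//B3LYP-D3(BJ)/def2-SVP, in electronic energy in the gas phase, moves the barrier, counted from the minimum at the reactant end of the path, by 0.3 kcal/mol, which counts as about the same. The product end comes out with a reaction energy of 12.1 kcal/mol in electronic energy between the minima at the two ends of the path at B3LYP/def2-SVP//B3LYP-D3(BJ)/def2-SVP in the gas phase.

Next comes the other functional with the other basis set. Here the calculation gives a barrier of 49.7 kcal/mol in electronic energy above the minimum at the reactant end of the path at M06-2X/def2-TZVP//B3LYP-D3(BJ)/def2-SVP in the gas phase. The product end comes out with a reaction energy of 19.1 kcal/mol in electronic energy between the minima at the two ends of the path at M06-2X/def2-TZVP//B3LYP-D3(BJ)/def2-SVP in the gas phase. Against the level of the geometries, going from B3LYP-D3(BJ)/def2-SVP to M06-2X/def2-TZVP//B3LYP-D3(BJ)/def2-SVP, in electronic energy in the gas phase, raises the barrier, counted from the minimum at the reactant end of the path, by 2.3 kcal/mol.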